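Look at the two molecules on the board, `CC[CH:7]=[N+:2]=[N-:5]` and `COC(OC)[C:4]#[C:1]C`. What sits on the reacting atoms? C7, the carbon end of the diazo unit, carries an ethyl group and one hydrogen, while N5 at the other end is bare. Across the triple bond, C4 carries the dimethoxymethyl group and C1 carries a methyl group.

You have two ways to bring these ends together. Path 2 is drawn here: `CC[CH:7]=[N+:2]=[N-:5].COC(OC)[C:4]#[C:1]C>>CC[C@H:7]1[N:2]=[N:5][C:1](C)=[C:4]1C(OC)OC`. It joins C7 to C4 and N5 to C1, giving `CC[C@H:7]1[N:2]=[N:5][C:1](C)=[C:4]1C(OC)OC`. Path 1 turns the alkyne round: C7-C1 forms and N5-C4 forms, giving `CC[C@@H:7]1[N:2]=[N:5][C:4](C(OC)OC)=[C:1]1C`. Either way two new bonds close a ring of five atoms, C7-N2 drops to a single bond and the carbon-carbon triple bond drops to a double bond.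

What can you make of the fork from the structures alone? The forecaster reasoned that C7 would be the nucleophilic end of the diazo unit and N5 the electrophilic end. It argued that the two oxygen atoms near C4 would draw electron density out of the triple bond, and that the methyl group would push density in at C1. C7 should then seek C1, it concluded, and N5 should pair with C4, which it took to be depleted; but depletion is a mistaken reason for that pairing, since an electrophilic end seeks an electron-rich partner. The forecaster thought that the dimethoxymethyl group would be the larger substituent, and that a C7-C4 bond would set it beside the ethyl group on C7. It judged that the two effects would point the same way. The forecaster expected that path 1 would have the lower barrier, and it guessed a figure for the gap.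

Now the energies: the level is ωB97M-V/def2-TZVP//B3LYP-D3(BJ)/def2-SVP in the gas phase, the energies are given in electronic energy and a barrier is counted from the separated molecules, unless something else is named. The blind forecast that path 1 would have the lower barrier does not hold: the barrier in electronic energy above the separated molecules at ωB97M-V/def2-TZVP//B3LYP-D3(BJ)/def2-SVP in the gas phase on path 1, 14.9 kcal/mol, is higher than that on path 2, 12.3 kcal/mol. As for the size of the gap, the blind forecast of 2.0 kcal/mol for the gap by which path 1 would lie below the other, both barriers taken in electronic energy above the separated molecules at ωB97M-V/def2-TZVP//B3LYP-D3(BJ)/def2-SVP in the gas phase, came out 4.6 kcal/mol too large.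

Walk each path to its transition state, where the reacting atoms form a ring of five atoms. At the saddle point of path 2 the optimised structure has C7-C4 at 2.26 Å and N5-C1 at 2.38 Å at the transition state of path 2. Path 1 has C7-C1 at 2.27 Å and N5-C4 at 2.31 Å at the transition state of path 1. How far along are the partners there? One convention before you answer: the charges are IAO charges and the bond orders are of Wiberg's kind, in the IAO basis, at B3LYP-D3(BJ)/def2-SVP. The transition state is early in both paths.

Where does that leave the two paths? Path 2 is favoured over path 1, of the paths computed, and the barrier in electronic energy above the separated molecules at ωB97M-V/def2-TZVP//B3LYP-D3(BJ)/def2-SVP in the gas phase of path 1 lies 2.6 kcal/mol above that of path 2.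

What sets the two saddle points apart? Take the nitrogen end of the diazo unit: the charge on N5 at the transition state of path 2, -0.13 e, is more negative than that at the transition state of path 1, -0.10 e. At the carbon end, the charge on C7 at the transition state of path 2, -0.12 e, and that at the transition state of path 1, -0.13 e, are about the same. On the alkyne carbons, path 2 carries -0.13 e on C4 at the transition state of path 2 and -0.05 e on C1. Path 1 carries -0.11 e on C4 at the transition state of path 1 and -0.06 e on C1.

And the two ring products? The reaction energy in electronic energy between the separate, relaxed molecules of the two sides at ωB97M-V/def2-TZVP//B3LYP-D3(BJ)/def2-SVP in the gas phase on path 2, -61.7 kcal/mol, is lower than that on path 1, -60.2 kcal/mol.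

What do you see at the level that supplied the geometries? The barrier in electronic energy above the separated molecules at B3LYP-D3(BJ)/def2-SVP in the gas phase on path 1, 11.9 kcal/mol, is higher than that on path 2, 8.4 kcal/mol.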